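`O=[N+]([O-])c1cccc([C:7]2=[CH:3][C:9](=[O:6])[C:8](=[O:10])[O:4]2)c1>>O=[N+]([O-])c1cccc([C:7]([CH:3]=[C:9]=[O:6])=[O:4])c1.[C-:8]#[O+:10]`

`FC(F)[C:7]1=[CH:3][C:9](=[O:6])[C:8](=[O:10])[O:4]1>>FC(F)[C:7]([CH:3]=[C:9]=[O:6])=[O:4].[C-:8]#[O+:10]`

Taken from left to right as drawn, the one reaction is a loss of carbon monoxide from a furan-2,3-dione to an alpha-oxoketene and so is the other.

Same core in the 3-nitrophenyl member and the difluoromethyl member: the left-hand side is one molecule built on a five-membered ring, and the right-hand side is two molecules. Going round the ring on the left-hand side: C7, C3, C9, C8, O4, and back to C7. C3 and C7 share the ring's double bond, O6 is a carbonyl oxygen on C9, and O10 is a carbonyl oxygen on C8.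

The right-hand side has an open chain and carbon monoxide. In the chain, O4 is a ketone oxygen on C7, and C3 links C7 to C9, with O6 at the end. Carbon monoxide is made of C8 and O10.

Two bonds break: O4-C8 and C8-C9. The ring is therefore open, and O10 is the one partner of C8. On the right-hand side O4-C7 is a double bond, C9-C3 is a double bond, C8-O10 is a triple bond, and C3-C7 is a single bond.

The one change between the members is the group on C7: 3-nitrophenyl in the one, difluoromethyl in the other. On the left-hand side it sits on the ring carbon C7, and on the right-hand side on the ketone carbon C7, so on both sides it stands on an atom whose bonds change. C8 and C9 are further off. Within the groups, the nitro group sits at the meta position of the benzene ring, further off from C7, and both fluorines sit on the carbon bonded to C7.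

The four reaction energies are computed at B3LYP-D3(BJ)/def2-SVP for the gas phase; both reaction energies are defined alike: the difference between the separate, relaxed molecules of the two sides, with the left-hand side subtracted; lower means more negative or less positive, and a lower member is named only where the two differ by more than 1.0 kcal/mol; neither kind of energy has structures of its own: structures and harmonic frequencies are those of B3LYP-D3(BJ)/def2-SVP; in the free energies the temperature is 298.15 K and each molecule is an ideal gas at 1 atm; one molecule ends as two in both reactions: translation and rotation are gained at the cost of vibration, a gain of entropy that the free energy counts and the electronic energy does not.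

Taken in electronic energy, the reaction energy is 20.5 kcal/mol in the 3-nitrophenyl member's case and 16.5 kcal/mol in the difluoromethyl member's: a difference of 4.0 kcal/mol, and the difluoromethyl member lies lower.

The 3-nitrophenyl member has a reaction energy of 4.8 kcal/mol in free energy, the difluoromethyl member one of 0.8 kcal/mol; the difluoromethyl member's reaction energy is the lower of the two, by 4.0 kcal/mol.

The difluoromethyl member's reaction energy less the 3-nitrophenyl member's equals the energy of an exchange on paper, in which the difluoromethyl member's reaction runs forwards and the 3-nitrophenyl member's backwards.

The 3-nitrophenyl member's reaction energy shifts by -15.7 kcal/mol between electronic energy and free energy; the difluoromethyl member's shifts by -15.7 kcal/mol; the difference is -4.0 kcal/mol both times: unchanged to the tenth.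

For this class the count runs over 341 pairs, which draw on 235 reactions: one reaction energy shifts by 15.7 kcal/mol and a pair's difference by 0.3 kcal/mol (median sizes); in eight pairs out of ten the difference changes by 0.6 kcal/mol at most; of 196 pairs with a lower member in electronic energy, that member is still the lower in free energy in 188, the other one in none, and the call is too close in 8; this pair is part of that count.

On a further pair from this class, the difference in free energy can be put equal to the one in electronic energy, a rule that is off by 0.6 kcal/mol or less eight times out of ten; the lower member stays the lower in 188 of 196 pairs that can be ranked; one reaction energy alone shifts by 15.7 kcal/mol in the median, at least double the 0.3 kcal/mol of a difference; the 0.6 kcal/mol reflects how the differences scatter, not how accurate the harmonic treatment is.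

In this pair the difference is the same to the tenth at both settings, within the rule's 0.6 kcal/mol; in electronic energy as in free energy, the lower reaction energy belongs to the difluoromethyl member.

How often such an estimate holds was counted on some computed cases of the class; for further cases it may hold less often.

B3LYP-D3(BJ)/def2-SVP puts the electronic reaction energies too high: on the same geometries ωB97M-V/def2-TZVP gives +12.6 kcal/mol for the 3-nitrophenyl member and +9.9 kcal/mol for the difluoromethyl member. In free energy that makes -3.1 kcal/mol for the 3-nitrophenyl member and -5.8 kcal/mol for the difluoromethyl member, which is downhill, not uphill.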